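Read the drawing first: `CC/[CH:5]=[N+:2](/C)[CH2-:9].C/[CH:6]=[CH:4]\CC#N>>CC[C@@H:5]1[N:2](C)[CH2:9][C@@H:6](C)[C@H:4]1CC#N`. C5 carries an ethyl group and is joined to N2, which also bears a methyl group and the bare methylene end C9. On the other molecule, C6 carries a methyl group and C4 carries a cyanomethyl arm, with one methylene between C4 and the cyano group. As drawn, from left to right, this step is a 1,3-dipolar cycloaddition of an azomethine ylide to an alkene. Partner A is `[CH2-:9]/[N+:2](C)=[CH:5]\CC`, which bears N2, C5 and C9, and partner B is `C/[CH:6]=[CH:4]\CC#N`, which bears C4 and C6. C5-C4 and C9-C6 form, so a five-membered ring closes through N2, C5, C4, C6 and C9. C5-N2 drops to a single bond, and C4-C6 drops to a single bond. For what comes, bond orders are Wiberg bond orders in the IAO basis and charges are IAO charges, at B3LYP-D3(BJ)/def2-SVP.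

The forecaster reasoned that the methylene insulated the cyano group from the alkene. The alkene would then offer little help, and the barrier would come mainly from the loss of delocalization in partner A. The forecaster reasoned that C9 was the more exposed end of partner A and carried more of the negative charge. It reasoned that C6 with only its methyl group was the more open alkene carbon. The pairing of C9 with C6 should run ahead of the pairing of C5 with C4, and the forecaster guessed a length for each of the two bonds at the transition state.

Now to the transition state, an endo one with the reacting atoms in a ring of five. The optimised structure has 2.48 Å for C5-C4 and 2.43 Å for C9-C6 at the transition state. For scale, the path closes with C5-C4 at 1.55 Å at the product end of the path and C9-C6 at 1.53 Å. On C5-C4, the blind forecast of 2.32 Å for C5-C4 at the transition state was 0.16 Å too short. The forecast of 2.22 Å for C9-C6 was 0.21 Å too short.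

How far has each new bond come? C5-C4 has made 24% of its change in bond order, and C9-C6 has made 26% of its change in bond order. The bond order of C5-C4 at the transition state, 0.25, and that of C9-C6, 0.28, are about the same. As for the two new bonds side by side, the blind forecast that C9-C6 would be further along than C5-C4 at the transition state does not hold: at the transition state, C9-C6 and C5-C4 are about equally far along. This is an early transition state, and on average the two forming bonds stand at 25% of their change in bond order at the transition state. For the two bonds drawn double on the left, the same geometry shows a bond order of 1.33 for C5-N2 and a bond order of 1.61 for C4-C6. Along the path the bonds change in one stage. The saddle point has a single imaginary frequency of 303i cm-1, and of the stretching of the two forming bonds in the imaginary mode, C9-C6 makes up 60%.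

Which partner gives electrons? Partner A has given up 0.18 e of charge at the transition state, and partner B has taken up 0.18 e of charge at the transition state.

Now the energies. Unless something else is named, an energy here is a free energy (harmonic, 1 M) at ωB97M-V/def2-TZVP on geometries from B3LYP-D3(BJ)/def2-SVP in the gas phase and a barrier is counted from the complex of the two partners. Bending each partner into shape has a price: the electronic distortion energy of partner B at B3LYP-D3(BJ)/def2-SVP in the gas phase, 7.1 kcal/mol, is smaller than that of partner A, 8.4 kcal/mol. Between the two bent partners the calculation finds an electronic interaction energy of -18.7 kcal/mol between the two distorted partners at the transition state at B3LYP-D3(BJ)/def2-SVP in the gas phase. For the step itself, the calculation puts a barrier of 9.1 kcal/mol at ωB97M-V/def2-TZVP//B3LYP-D3(BJ)/def2-SVP in the gas phase, in free energy (harmonic, 1 M), above the complex of the two partners. The blind forecast of 17.0 kcal/mol for the barrier in free energy (harmonic, 1 M) above the complex of the two partners at ωB97M-V/def2-TZVP//B3LYP-D3(BJ)/def2-SVP in the gas phase was 7.9 kcal/mol too high. Past the saddle point, the computed path ends with a -58.2 kcal/mol reaction energy at ωB97M-V/def2-TZVP//B3LYP-D3(BJ)/def2-SVP in the gas phase, in free energy (harmonic, 1 M), between the minima at the two ends of the path.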